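One bond has to be made in `C[CH:2](C)[S:8][S@@:1](C1CCCC1)=[O:9]>>C[C:2](C)=[S:8].C1CCC([S:1][OH:9])C1`, H2-O9, and two have to be broken, H2-C2 and S8-S1. The step drawn here, read from left to right, is a syn elimination of a thiosulfinate over five centres, giving a thiocarbonyl compound and a sulfenic acid. The reactant is `C[CH:2](C)[S:8][S@:1](=[O:9])C1CCCC1`, and S8-S1 is the link between its two sulfur atoms. S8 has two neighbours: S1 and C2, the central carbon of an isopropyl group. C2 bears two methyl groups and the hydrogen H2 besides S8, and H2 is the one hydrogen in the step that changes its partner. S1 has three neighbours: S8, the doubly bonded oxygen O9, and one carbon of a saturated cyclopentyl ring. S1 is also drawn with a defined configuration. H2 leaves C2 and ends on O9, the oxygen on the far sulfur. C2-S8 rises to a double bond, which gives `C[C:2](C)=[S:8]`, where S8 now has C2 as its only partner. S1-O9 drops to a single bond, which gives `[OH:9][S:1]C1CCCC1`, where O9 now bears the former H2 and S1 has lost its link to the other sulfur. Gas phase, electronic energies, barriers from the reactant at its lowest located minimum; the geometries come from B3LYP-D3(BJ)/def2-SVP. Between B3LYP/def2-SVP and B3LYP-D3(BJ)/def2-SVP this step's barrier moves by +1.1 kcal/mol: from 17.6 kcal/mol to 18.7 kcal/mol. In its class, 96 steps computed alike, the same change comes to +0.7 kcal/mol in the median and to between +0.1 kcal/mol and +1.9 kcal/mol in eight of ten: this step lies inside that span. The class's median move, +0.7 kcal/mol, is smaller than the allowance: on a next step of this class computed alike it is the allowance that counts: 1.2 kcal/mol around the barrier at B3LYP/def2-SVP with the median added, as in eight of ten or more of these steps. By themselves this step's two barriers differ by 1.1 kcal/mol; adding the median gives 18.3 kcal/mol and leaves 0.4 kcal/mol: within the allowance. The 96 steps counted do not include this step. Oxidised sulfur needs a larger basis than def2-SVP. B3LYP-D3(BJ)/def2-SVP puts this step's barrier too low: on the same geometries ωB97M-V/def2-TZVP gives 30.0 kcal/mol.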